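Read the groups on the reacting atoms off the drawing: `[CH:9]#[N+:8][CH2-:4].C[C:7](C1CC1)=[CH2:1]>>C[C@@:7]1(C2CC2)[CH:9]=[N:8][CH2:4][CH2:1]1`. The step drawn here, read from left to right, is a 1,3-dipolar cycloaddition of a nitrile ylide to an alkene.

On the alkene `[CH2:1]=[C:7](C)C1CC1`, C7 carries a methyl group and a cyclopropyl group, and its partner in the double bond, C1, is a bare methylene end with two hydrogens. One alkene carbon therefore has three carbon neighbours, counting C1, and the other has one. The nitrile ylide `[CH:9]#[N+:8][CH2-:4]` is a chain of three heavy atoms with no substituent on it. C9 carries a single hydrogen and a triple bond to N8. N8 carries the formal positive charge and has no hydrogen. C4 is a methylene end with the formal negative charge.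

Two bonds form, and each joins an end of the ylide to an end of the alkene. C9-C7 forms between the carbon with the single hydrogen and the alkene carbon with the two groups. C4-C1 forms between the two methylene ends. C7-C1 drops to a single bond.

The product `C[C@@:7]1(C2CC2)[CH:9]=[N:8][CH2:4][CH2:1]1` holds a new five-membered ring of four carbons and one nitrogen. C7 now bears the methyl group, the cyclopropyl group, C9 and C1, and it is drawn as a stereocentre with one configuration. C9 bears one hydrogen and a double bond to N8. C4 and C1 are ring methylene groups joined to each other. The formal charges of the ylide are gone from the drawing, and the cyclopropyl ring stands intact on C7.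

Geometries from B3LYP-D3(BJ)/def2-SVP; on them electronic energies in the gas phase, barriers from the separated molecules. The barrier of this step: 6.9 kcal/mol at B3LYP-D3(BJ)/def2-SVP; 8.8 kcal/mol at B3LYP-D3(BJ)/def2-TZVP; the move, +1.9 kcal/mol. The 104 steps of its class computed alike show +1.8 kcal/mol in the median for that change, eight of ten between +1.4 kcal/mol and +2.2 kcal/mol: this step lies inside that span. A next step of this class computed alike: its barrier at B3LYP-D3(BJ)/def2-SVP plus the class's median, give or take 0.4 kcal/mol, is what to expect at B3LYP-D3(BJ)/def2-TZVP: it held in eight of ten or more of these steps. This step's own sum, 8.7 kcal/mol, misses its barrier at B3LYP-D3(BJ)/def2-TZVP by 0.1 kcal/mol: within the allowance; without the median added the miss is 1.9 kcal/mol; this step is one of the 104 steps counted.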